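When `C=CN=[N+]=[N-]` adds across the carbon-carbon double bond of `C/C=C/C(OC)OC`, which of the two possible orientations has the lower barrier, and where do their transition states differ?

Both paths start from the same two molecules, written here with their reacting atoms labelled: `C=C[N:2]=[N+:7]=[N-:9]` and `COC(OC)/[CH:5]=[CH:4]/C`. In the azide, N2 carries the vinyl group, and N2, N7 and N9 make an unbranched chain of three nitrogens. In the alkene, C4 carries a methyl group and C5 carries the carbon with the two methoxy groups. Each path forms two bonds, both between nitrogen and carbon. The chain ends N2 and N9 each bond to one alkene carbon, and a ring of five atoms closes: N2, N7, N9 and the two carbons. In both products, C4-C5 drops to a single bond and N2-N7 drops to a single bond.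

The fork lies in which carbon goes to which nitrogen. Path 1, `C=C[N:2]=[N+:7]=[N-:9].COC(OC)/[CH:5]=[CH:4]/C>>C=C[N:2]1[N:7]=[N:9][C@@H:5](C(OC)OC)[C@@H:4]1C`, forms N2-C4 and N9-C5 and gives `C=C[N:2]1[N:7]=[N:9][C@@H:5](C(OC)OC)[C@@H:4]1C`, with the methyl-bearing carbon bonded to N2. Path 2, `C=C[N:2]=[N+:7]=[N-:9].COC(OC)/[CH:5]=[CH:4]/C>>C=C[N:2]1[N:7]=[N:9][C@@H:4](C)[C@@H:5]1C(OC)OC`, forms N2-C5 and N9-C4 and gives `C=C[N:2]1[N:7]=[N:9][C@@H:4](C)[C@@H:5]1C(OC)OC`, with the methyl-bearing carbon bonded to N9.

Three things are open. How long are the new bonds at each transition state? How high is each barrier? Where do the two transition states differ?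

At both saddle points the reacting atoms form a ring of five atoms. For the electronic picture, the bond orders are of Wiberg's kind, in the IAO basis and the charges are IAO charges, at B3LYP-D3(BJ)/def2-SVP. On how far the bonds have come, the transition state is early in both paths. On path 1 the optimised structure has lengths of 2.18 Å for N2-C4 and 2.15 Å for N9-C5 at the transition state of path 1. On path 2, N2-C5 at the transition state of path 2, 2.18 Å, is longer than N9-C4, 2.10 Å.

Now the barriers. Unless something else is named, barriers are counted from the separated molecules and given in electronic energy, in the gas phase, at ωB97M-V/def2-TZVP//B3LYP-D3(BJ)/def2-SVP. The barrier in electronic energy above the separated molecules at ωB97M-V/def2-TZVP//B3LYP-D3(BJ)/def2-SVP in the gas phase on path 1, 18.9 kcal/mol, and that on path 2, 19.9 kcal/mol, are about the same. As a single gap, the barrier in electronic energy above the separated molecules at ωB97M-V/def2-TZVP//B3LYP-D3(BJ)/def2-SVP in the gas phase of path 2 and that of path 1 lie 0.9 kcal/mol apart, which counts as about the same. For the verdict, path 1 and path 2 lie too close to name a winner.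

What of the two products? The reaction energy in electronic energy between the separate, relaxed molecules of the two sides at ωB97M-V/def2-TZVP//B3LYP-D3(BJ)/def2-SVP in the gas phase on path 1, -35.3 kcal/mol, and that on path 2, -35.3 kcal/mol, are about the same.

How does charge lie on the two alkene carbons at the saddle points? Path 1 has a charge of -0.07 e on C4 at the transition state of path 1 and a charge of -0.17 e on C5. Path 2 has a charge of -0.12 e on C5 at the transition state of path 2 and a charge of -0.12 e on C4. At the nitrogen ends of the chain, the two paths are about the same in the charge on N2 and the charge on N9, all at the transition state.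

A second pair of barriers stands beside the first: the barrier in electronic energy above the separated molecules at B3LYP-D3(BJ)/def2-SVP in the gas phase on path 1, 12.5 kcal/mol, and that on path 2, 13.4 kcal/mol, are about the same.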